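`C[CH:4]([OH:7])[N:5](N)[CH:6]=O`

In the reactant, C4 carries a methyl group, a hydroxyl group whose oxygen is O7, and one hydrogen, and its fourth bond goes to N5. N5 has three neighbours: C4, C6 and the nitrogen of an amino group. C6 is a formyl carbon, with one hydrogen and a double bond to an oxygen that bears no label. The carbon with the hydroxyl group and the formyl carbon therefore hang on the same nitrogen, and O7 stands two bonds from N5 and three bonds from C6. No ring is drawn on either side of the reaction, which takes one molecule to two: `C[CH:4]([OH:7])[N:5](N)[CH:6]=O>>C/[CH:4]=[N:5]/N.O=[CH:6][OH:7]`. The steps of its class are taken from two public data sets and computed anew: those in which the same pattern of bonds between the same elements forms, breaks and changes in order.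

Two bonds break in this step, N5-C6 and C4-O7. C6-O7 forms, and C4-N5 rises to a double bond. The formyl group leaves N5, and the hydroxyl oxygen O7 passes from C4 to C6, keeping its own hydrogen. At the saddle point the reacting atoms C4, N5, C6 and O7 form a ring of four atoms. The methyl group on C4, the amino group on N5 and the double-bonded oxygen on C6 stay attached as drawn, and none of their bonds stands among those that change.

One product is the hydrazone of acetaldehyde, `C/[CH:4]=[N:5]/N`, whose new feature is the carbon-nitrogen double bond, with C4 bearing methyl and hydrogen and N5 bearing the amino group. The other is formic acid, `O=[CH:6][OH:7]`, in which C6 now bears the hydroxyl group O7 beside its double-bonded oxygen.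

Electronic energies in the gas phase, barriers from the minimum at the reactant end of the path; both levels on geometries from B3LYP-D3(BJ)/def2-SVP. At B3LYP/def2-SVP this step's barrier is 57.5 kcal/mol, at B3LYP-D3(BJ)/def2-SVP 57.3 kcal/mol: a move by -0.2 kcal/mol. The 143 steps of its class computed alike show -0.3 kcal/mol in the median for that change, eight of ten between -1.0 kcal/mol and +0.3 kcal/mol: this step lies inside that span. Between B3LYP/def2-SVP and B3LYP-D3(BJ)/def2-SVP the class's median move is small, -0.3 kcal/mol: on a next step of this class computed alike it is the allowance that counts: 0.7 kcal/mol around the barrier at B3LYP/def2-SVP with the median added, as in eight of ten or more of these steps. On this step itself 57.5 kcal/mol with the median added gives 57.2 kcal/mol, 0.1 kcal/mol from the 57.3 kcal/mol at B3LYP-D3(BJ)/def2-SVP: within that allowance; without the median added the miss is 0.2 kcal/mol; this step is one of the 143 steps counted.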